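Question: follow the step `COC(=O)[C:6](C)=[N+:7]=[N-:5].N#CC[N:4]=[CH2:8]>>COC(=O)[C@:6]1(C)[N:7]=[N:5][N:4](CC#N)[CH2:8]1` along its computed path from the reactant end to the product end.

At the reactant end stand two molecules, `COC(=O)[C:6](C)=[N+:7]=[N-:5]` and `N#CC[N:4]=[CH2:8]`. In the first, C6 carries a methyl group and the methyl ester group and is doubly bonded to N7. N7 bears the formal positive charge and is doubly bonded to the terminal atom N5, which bears the formal negative charge. In the second, the methylene end C8 is doubly bonded to N4, and N4 carries a cyanomethyl group. On this side of the arrow C6 and C8 share no bond, and N5 and N4 share none. The step drawn here, read from left to right, is a 1,3-dipolar cycloaddition of a diazo compound to an imine.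

Reading across the arrow, two bonds form, C6-C8 and N5-N4. C6-N7 drops to a single bond, and C8-N4 drops to a single bond. The product `COC(=O)[C@@:6]1(C)[CH2:8][N:4](CC#N)[N:5]=[N:7]1` holds a ring of five atoms, in the order C6, N7, N5, N4, C8, and N7-N5 is drawn double in that ring. C6 now bears four different neighbours: the methyl group, the ester group, N7 and C8. N4 has three single bonds, to C8, to N5 and to the methylene carbon of its cyanomethyl group. The product carries no formal charges.

The drawing leaves open the energy along this path and the state of the new bonds on the way. Two conventions hold for the numbers. Unless something else is named, an energy here is an electronic energy at B3LYP-D3(BJ)/def2-SVP in the gas phase and a barrier is counted from the complex of the two partners. By bond order is meant the Wiberg bond order in the IAO basis, by charge the IAO charge.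

The atoms to look at on the climb are C6 and C8, and N5 and N4, the pairs of the two new bonds. In the calculation, 23% of the way along the stretch of the path in which the bonds change, the electronic energy at B3LYP-D3(BJ)/def2-SVP in the gas phase lies 15.9 kcal/mol above the complex of the two partners; C6-C8 measures 2.31 Å (bond order 0.19), N5-N4 measures 2.36 Å (0.12).

Where does the transition state lie? The transition state is reached at 44% of the stretch of the path in which the bonds change.

How high does it stand? The calculation gives a barrier that comes to 21.4 kcal/mol in electronic energy above the complex of the two partners at B3LYP-D3(BJ)/def2-SVP in the gas phase. Beside it stands a barrier that comes to 22.0 kcal/mol in electronic energy above the complex of the two partners at ωB97M-V/def2-TZVP//B3LYP-D3(BJ)/def2-SVP in the gas phase.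

How far have the two forming bonds come at that point, taken as a pair? At the transition state the two forming bonds stand, on average, at 39% of their change in bond order; under 40% counts as early and over 60% as late, so it is early; the per cent of the stretch measures something else, the place on the way. The path runs in one stage.

Beyond the saddle point the atoms to look at are again C6 and C8, and N5 and N4. Then 73% of the way along the stretch of the path in which the bonds change, the electronic energy at B3LYP-D3(BJ)/def2-SVP in the gas phase lies 7.4 kcal/mol above the complex of the two partners; C6-C8 measures 1.65 Å (bond order 0.88), N5-N4 measures 1.83 Å (0.71).

The path goes on beyond the point at 73% of that stretch: the energy there is still 19.6 kcal/mol above the minimum at the product end of the path. The computed step has a -12.2 kcal/mol reaction energy in electronic energy between the minima at the two ends of the path at B3LYP-D3(BJ)/def2-SVP in the gas phase.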